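The forecaster could see the structures and the bonds that change, along with the level, the medium and the question asked. It could see no energy, no length, no bond order and no charge from the calculation. A chemist handed the same drawing starts in the same place. The step as drawn is `COc1ccccc1[C@@:1]1(C(F)(F)F)[CH2:2][C:9](=O)[O:3]1>>COc1ccccc1[C:1](C(F)(F)F)=[O:3].O=[C:9]=[CH2:2]`. The step drawn here, read from left to right, is a [2+2] cycloreversion of a beta-lactone to a ketene and a carbonyl compound.

Start on the left. The reactant holds a four-membered ring, with a methylene group and a carbonyl group among its members. Going round the ring, C1 is joined to C2, C2 to C9, C9 to O3, and O3 back to C1. C1 is the quaternary carbon: it bears the trifluoromethyl group and an aryl ring with a methoxy group next to the point of attachment. C2 is the methylene end, and C9 is the carbonyl carbon, with its own oxygen outside the ring. Two bonds break, C2-C1 and O3-C9, and the ring falls apart into two molecules. On the right, C1 and O3 stay joined, and C1-O3 rises to a double bond in the aryl trifluoromethyl ketone. C2 and C9 stay joined as well, and C2-C9 rises to a double bond in ketene. Every atom on the left is found again on the right. The drawing alone leaves two questions open: how far each bond has stretched at the top of the climb, and how high that climb is.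

The forecaster argued that the fragmentation would be thermally demanding and would cost energy overall. The forecaster reasoned that the methoxyphenyl group would support positive character on C1. The C2-C1 bond should therefore be strongly stretched at the transition state. The trifluoromethyl group was thought to work against that positive charge, and it should push the barrier up. The forecaster judged O3-C9 to be an ordinary ester link that the substituents would help less; it should be stretched too, but less far along. The products were expected to lie much higher than the reactant, so the transition state should look like the products and stand late on the path.

Now to the saddle point itself. The calculation locates it with a single imaginary frequency of 424i cm-1, and the path runs in one stage. Begin with the bond between the two ring carbons, where the optimised structures have C2-C1 at 1.54 Å at the reactant end of the path and C2-C1 at 2.39 Å at the transition state. The forecast of 2.20 Å for C2-C1 is 0.19 Å shorter than the calculated value. The ester side of the ring comes next, with O3-C9 at 1.38 Å at the reactant end of the path and O3-C9 at 1.65 Å at the transition state. The forecast of 1.85 Å for O3-C9 is 0.20 Å longer than the calculated value.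

Then comes the height of the climb, and with it the convention for the energies. Barriers are counted from the minimum at the reactant end of the path; unless something else is named they are given in electronic energy, in the gas phase, at ωB97M-V/def2-TZVP//B3LYP-D3(BJ)/def2-SVP. For the whole step, the computed balance is a reaction energy of 31.5 kcal/mol in electronic energy between the minima at the two ends of the path at ωB97M-V/def2-TZVP//B3LYP-D3(BJ)/def2-SVP in the gas phase. Now the climb itself: keeping the structures of the saddle point and of the minima on both sides as B3LYP-D3(BJ)/def2-SVP gave them, the barrier in electronic energy above the minimum at the reactant end of the path in the gas phase is 55.1 kcal/mol at B3LYP-D3(BJ)/def2-SVP, 55.5 kcal/mol at B3LYP/6-31G(d), 54.8 kcal/mol at B3LYP-D3(BJ)/6-31G(d), 52.6 kcal/mol at B3LYP-D3(BJ)/def2-TZVP and 62.8 kcal/mol at ωB97M-V/def2-TZVP. The blind forecast of 48.0 kcal/mol for the barrier in electronic energy above the minimum at the reactant end of the path at ωB97M-V/def2-TZVP//B3LYP-D3(BJ)/def2-SVP in the gas phase lies 14.8 kcal/mol under the calculated value.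

How far have the bonds come at the top? The bond orders are of Wiberg's kind, in the IAO basis and the charges are IAO charges, at B3LYP-D3(BJ)/def2-SVP. Of the two bonds drawn as breaking, the structure has C2-C1 with a bond order of 0.30 at the transition state and O3-C9 with a bond order of 0.56. The remaining two ring bonds stand at C2-C9 with a bond order of 1.36 and C1-O3 with a bond order of 1.30. Measured along the path, C2-C1 stands at 69% of its change in bond order, while O3-C9 stands at 45% of its change in bond order. At the transition state, O3-C9 is less advanced than C2-C1. In the motion across the saddle point, of the stretching of the two breaking bonds in the imaginary mode, C2-C1 makes up 37%, and of the stretching of the two breaking bonds in the imaginary mode, O3-C9 makes up 63%. Over the pair, the two breaking bonds have made 57% of their change in bond order on average at the transition state, and the calculation assigns a synchronicity of 0.79 at the transition state. The blind forecast that the transition state would be late does not hold: the saddle point is central.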